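Notes to self on the formyl shift in `C[C:1](=[C:4]=N)[CH2:9][CH:6]=O`, which gives `[H]/N=[C:4](/[CH:6]=O)[C:1](C)=[CH2:9]`.

What the forecaster could see: the two drawn structures, the list of bonds that change, and the method to be used. What it could not see: any energy, any distance, any bond order from the calculation. Whatever it said about the saddle point had to come from the connectivity alone.

The connectivity is quickly read. C9 is a methylene carbon that carries the formyl carbon C6. C9 is attached to C1, which also bears a methyl group. C1 is doubly bonded to C4, and C4 is doubly bonded on to nitrogen. In the step C4-C6 forms. C6-C9 breaks. On the drawn structures C1-C9 rises to a double bond, and C4-C1 drops to a single bond. The formyl group keeps its oxygen and its hydrogen throughout, and the methyl group on C1 keeps its place. The reacting atoms C4, C1, C9 and C6 form a ring of four atoms at the transition state.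

Now the forecaster's line of thought. The forecaster pictured C6 travelling across the hinge atom C1, partly bonded to both termini at the saddle point. It reasoned that a plain alkyl group would face a very costly shift of this kind, and that the carbonyl pi system of a formyl carbon could take up electron density and bridge the two ends. The forecaster judged both C4 and C6 to be short of electrons, so it expected a shift without a nucleophile meeting an electrophile. The forecaster concluded that the barrier should be paid for but not prohibitive. For the look of the saddle point, it reasoned that the symmetric character of a bridged shift should keep the transition state central. For the lengths, it expected both partial bonds to be stretched by like amounts, and it expected the forming bond to be the longer of the two.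

On to the computed structure, geometry before energy. For the bond being made, the optimised saddle point has a C4-C6 distance of 1.87 Å at the transition state, set against a C4-C6 distance of 1.51 Å at the product end of the path. The blind forecast of 2.15 Å for C4-C6 at the transition state came out 0.28 Å too long. For the bond being given up, the starting value is a C6-C9 distance of 1.52 Å at the reactant end of the path, and the saddle point shows a C6-C9 distance of 1.93 Å at the transition state. On that second distance, the forecast of 2.05 Å for C6-C9 came out 0.12 Å too long, which counts as a hit. Side by side, C6-C9 at the transition state, 1.93 Å, is longer than C4-C6, 1.87 Å. The forecaster's guess that the forming bond would be the longer of the two does not hold. The mode that carries the molecule over the top has a single imaginary frequency of 837i cm-1, and within it C6-C9 makes up 56% of the stretching of the two forming and breaking bonds in the imaginary mode.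

Next question: what does the climb cost? A convention to fix beforehand: what follows is electronic energy at B3LYP-D3(BJ)/def2-SVP in the gas phase wherever nothing else is named, with each barrier counted from the minimum at the reactant end of the path. The search along the path yields a barrier in electronic energy above the minimum at the reactant end of the path at B3LYP-D3(BJ)/def2-SVP in the gas phase that comes to 59.9 kcal/mol. The blind forecast of 38.0 kcal/mol for the barrier in electronic energy above the minimum at the reactant end of the path at B3LYP-D3(BJ)/def2-SVP in the gas phase came out 21.9 kcal/mol too low. For the two ends of the path the calculation finds a -7.1 kcal/mol reaction energy in electronic energy between the minima at the two ends of the path at B3LYP-D3(BJ)/def2-SVP in the gas phase.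

Last question: how far along are the bonds at the top? A word on terms: by bond order is meant the Wiberg bond order in the IAO basis, by charge the IAO charge. The migrating carbon is tied to its two partners with a C4-C6 bond order of 0.47 at the transition state and a C6-C9 bond order of 0.50. The hinge shows a C1-C9 bond order of 1.21 and a C4-C1 bond order of 1.20. Expressed as progress, C4-C6 has covered 47% of the way to its product bond order, and C6-C9 has covered 49% of the way to its product bond order. Along the path C6-C9 and C4-C6 change together, and along the path the bonds change in one stage. As to where the saddle point sits, the blind forecast that the transition state would be central holds: the saddle point is central.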